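The bonds to make in `C[c:1]1[n:9][n:7][cH:5][n:11][n:8]1.C1CC1[CH:2]=[CH2:6]>>C[C@@:1]12[N:9]=[N:7][C@@H:5]([N:11]=[N:8]1)[CH2:6][C@H:2]2C1CC1` are C1-C2 and C5-C6. No bond has to be broken outright, and everything else is a reshuffling of bond orders. Start with the left-hand partner: a six-membered ring of two carbons and four nitrogens, which reads round as C1, N9, N7, C5, N11, N8. C1 bears a methyl group and C5 bears a hydrogen. These two carbons stand opposite each other in the ring, and each has two nitrogens as ring neighbours. The other partner is a simple alkene: C2 carries a cyclopropyl group and a hydrogen, and C6 is the methylene end. Draw a line from C1 to C2 and another from C5 to C6, and the alkene links the two ring carbons. C2-C6 drops to a single bond. Now count the bonds at the ring carbons. C1 ends up with four single bonds, to the methyl carbon, N8, N9 and C2. C5 also has four, to its hydrogen, N7, N11 and C6. The nitrogens then pair off, with one double bond in each pair. The product is a bicyclic cage with C1 and C5 as bridgeheads and three bridges of two atoms each: N9 with N7, N8 with N11, and C2 with C6. Nothing leaves in this step. Every atom of both partners is still in the product, with the methyl group on C1 and the cyclopropyl group untouched on C2.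

Each number in a solvent rests on single points at the gas-phase geometries, in electronic energy at B3LYP-D3(BJ)/def2-SVP, and is set against the gas phase; the barrier is counted from the complex of the two partners; up to 0.5 kcal/mol counts as about the same. For this step the calculation finds a barrier of 16.5 kcal/mol in the gas phase. Acetonitrile lowers the barrier by 1.8 kcal/mol in the conductor-like model and lowers it by 0.5 kcal/mol in SMD: the second counts as about the same as in the gas phase. Toluene lowers the barrier by 0.9 kcal/mol in the conductor-like model and raises it by 0.9 kcal/mol in SMD. Of the two solvents in the conductor-like model, acetonitrile gives the lower barrier, by 0.9 kcal/mol. Charges are IAO charges. The labelled atoms are, as drawn, the ring carbons C1 and C5, the ring nitrogens N7, N8, N9 and N11, and the alkene carbons C2 and C6; at them C1-C2 and C5-C6 form, C2-C6, C1-N8, C1-N9, N11-C5 and N7-C5 each drop to a single bond, and N8-N11 and N9-N7 each rise to a double bond. At the transition state the labelled atoms bear about as much charge, signs aside, as at the reactant end of the path. Take 100 steps computed alike whose labelled atoms bear about as much charge, signs aside, at the transition state: acetonitrile in the conductor-like model lowers the barrier in 51 of them, leaves it about the same in 33 and raises it in 16; this step is among the 51 with the lower barrier; in SMD acetonitrile leaves this step's barrier about the same.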